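What could the forecaster see? It had the drawn structures, the list of bonds that change, the level and the medium. Every number of the calculation stayed hidden from it. A sceptical reader should begin from the same position and ask what can be read from the drawing alone.

The drawn step takes one bicyclic molecule to two separate molecules: `COC(=O)[C:1]1=[C:3](c2cc(F)cc(F)c2)[C@H:7]2O[C@@H:8]1[CH:2]=[CH:4]2>>COC(=O)[C:1]#[C:3]c1cc(F)cc(F)c1.o1[cH:7][cH:4][cH:2][cH:8]1`. As drawn, from left to right, this step is a retro-Diels-Alder loss of an alkyne from a 7-oxanorbornadiene to a furan.

What does the drawing settle? In the reactant, C1 carries the ester group and C3 carries the difluorophenyl ring, and a double bond joins these two carbons. C7 is bonded to C3, and C8 is bonded to C1. The oxygen bridges C7 and C8, while C2 and C4 form the second double bond of the bicycle. Two bonds must break: C7-C3 and C8-C1. C7, C4, C2, C8 and the oxygen become the furan, and C1 and C3 become the alkyne.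

What does the drawing leave open? Three questions remain: how long each breaking bond is at the saddle point, where that saddle point lies along the path, and how high the barrier stands.

The forecaster reasoned that the two bonds should not break in step because the two reacting carbons carry different groups. It reasoned that C3 would be the more electrophilic end of the emerging alkyne, and that furan would attack there first in the forward cycloaddition. The forecaster concluded that C7-C3 would let go last and would be the shorter bond at the transition state, while it judged C8-C1 to be the more advanced in breaking. The forecaster judged from the expected stretching that the transition state would be central. For the barrier the forecaster reasoned that the ester group and the conjugated aryl ring would stabilise the product alkyne and would lower the cost of stretching the bridge bonds. It expected the gain from forming the furan to be partly felt at the transition state.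

Each of these claims needs a number, and the lengths can be tested at once. Take C7-C3: the path begins with a C7-C3 distance of 1.57 Å at the reactant end of the path and arrives at a C7-C3 distance of 2.50 Å at the transition state. The forecast of 2.12 Å for C7-C3 was 0.38 Å too short.

What of the other bridge bond? The optimised structures open with a C8-C1 distance of 1.55 Å at the reactant end of the path and come to a C8-C1 distance of 1.90 Å at the transition state. The forecast of 2.26 Å for C8-C1 was 0.36 Å too long. C7-C3 at the transition state, 2.50 Å, is longer than C8-C1, 1.90 Å.

A distance is still only a distance, so how much bonding is left in each of them? Charges are IAO charges and bond orders are Wiberg bond orders in the IAO basis, at B3LYP-D3(BJ)/def2-SVP. The saddle point holds a bond order of 0.24 for C7-C3 at the transition state and a bond order of 0.51 for C8-C1.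

And what has happened meanwhile in the alkyne unit and the ring? The same structure has a bond order of 2.21 for C1-C3, a bond order of 1.38 for C7-C4 and a bond order of 1.25 for C2-C8.

How far has each breaking bond come on its way? C7-C3 has covered 75% of the way to its product bond order, and C8-C1 has covered 46% of the way to its product bond order. On average the two breaking bonds stand at 61% of their change in bond order. The blind forecast that the transition state would be central does not hold: the saddle point is late.

Is this one event, or does the path fall into parts? The path has a single stage, and along the path C8-C1 lags behind C7-C3. One figure for the two bonds comes as a synchronicity of 0.77 at the transition state.

What motion carries the molecule across the saddle point? The structure has a single imaginary frequency of 372i cm-1. C7-C3 makes up 29% of the stretching of the two breaking bonds in the imaginary mode, and C8-C1 makes up 71% of the stretching of the two breaking bonds in the imaginary mode.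

That leaves the energy, where a convention must be fixed before any figure means anything. Unless something else is named, an energy here is an electronic energy at PBE0-D3(BJ)/def2-TZVP on geometries from B3LYP-D3(BJ)/def2-SVP in the gas phase, and a barrier is counted from the reactant at its lowest located minimum. The two ends of the step are separated by a 22.9 kcal/mol reaction energy in electronic energy between the separate, relaxed molecules of the two sides at PBE0-D3(BJ)/def2-TZVP//B3LYP-D3(BJ)/def2-SVP in the gas phase. For the climb itself, the calculation gives a barrier of 38.9 kcal/mol in electronic energy above the reactant at its lowest located minimum at PBE0-D3(BJ)/def2-TZVP//B3LYP-D3(BJ)/def2-SVP in the gas phase. The blind forecast of 27.0 kcal/mol for the barrier in electronic energy above the reactant at its lowest located minimum at PBE0-D3(BJ)/def2-TZVP//B3LYP-D3(BJ)/def2-SVP in the gas phase was 11.9 kcal/mol too low.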